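`COC(=O)n1[cH:2][cH:1][cH:4][cH:5]1.COC(=O)[CH:7]=[O:9]`

The bonds at issue are C2-C7 and C5-O9, both new, in the step `COC(=O)n1[cH:2][cH:1][cH:4][cH:5]1.COC(=O)[CH:7]=[O:9]>>COC(=O)N1[C@H:2]2[CH:1]=[CH:4][C@@H:5]1[O:9][C@@H:7]2C(=O)OC`. C2 and C5 are the two ring carbons joined to the nitrogen that bears the methoxycarbonyl group. C7 and O9 are the carbon and oxygen of the aldehyde carbonyl, and C7 also carries the ester group. Two bonds form, and none is drawn as breaking outright. C7-O9 drops to a single bond, C2-C1 and C4-C5 each drop to a single bond, and C1-C4 rises to a double bond. In the product C2, C1, C4, C5, O9 and C7 make a six-membered ring, with the nitrogen bridging C2 and C5. The step drawn here, read from left to right, is a hetero-Diels-Alder reaction of a diene with a heterodienophile. The transition state is endo, with the carbonyl of the ester group on C7 s-trans to the C7-O9 double bond.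

How high is the barrier at this one saddle point? In which kind of energy is it quoted, and from which zero is it counted? Each answer is a number of its own, and all of them describe the same structure. For what follows, unless the sentence names something else, read every energy as electronic energy at ωB97M-V/def2-TZVP on geometries from B3LYP-D3(BJ)/def2-SVP in the gas phase and every barrier as measured from the separated molecules. On that footing the calculation finds a barrier of 19.5 kcal/mol at ωB97M-V/def2-TZVP//B3LYP-D3(BJ)/def2-SVP in the gas phase, in electronic energy, above the separated molecules.

What do the other kinds of energy make of the same saddle point? Zero-point energy comes in with a barrier of 21.3 kcal/mol at ωB97M-V/def2-TZVP//B3LYP-D3(BJ)/def2-SVP in the gas phase, in electronic energy with zero-point energy, above the separated molecules. Enthalpy is the next rung of the ladder, with a barrier of 20.5 kcal/mol at ωB97M-V/def2-TZVP//B3LYP-D3(BJ)/def2-SVP in the gas phase, in enthalpy, above the separated molecules. Free energy then enters as a barrier of 34.7 kcal/mol at ωB97M-V/def2-TZVP//B3LYP-D3(BJ)/def2-SVP in the gas phase, in free energy (harmonic, 1 atm), above the separated molecules. A different treatment of the low modes yields a barrier of 35.7 kcal/mol at ωB97M-V/def2-TZVP//B3LYP-D3(BJ)/def2-SVP in the gas phase, in free energy (low modes after Grimme, 1 atm), above the separated molecules. A standard state is the reference concentration at which a free energy is defined, for dissolved species a molar concentration and for a gas a pressure. Moving to the molar reference gives a barrier of 32.8 kcal/mol at ωB97M-V/def2-TZVP//B3LYP-D3(BJ)/def2-SVP in the gas phase, in free energy (harmonic, 1 M), above the separated molecules. The same reference with the other low-mode treatment gives a barrier of 33.8 kcal/mol at ωB97M-V/def2-TZVP//B3LYP-D3(BJ)/def2-SVP in the gas phase, in free energy (low modes after Grimme, 1 M), above the separated molecules.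

Every figure so far is counted from the separated molecules. The reactant end of the path also has a minimum of its own, the complex that the two molecules form. Where does the count stand if it begins there? That zero carries a barrier of 26.2 kcal/mol at ωB97M-V/def2-TZVP//B3LYP-D3(BJ)/def2-SVP in the gas phase, in electronic energy, above the complex of the two partners. At the last rung of the ladder, the same zero carries a barrier of 29.0 kcal/mol at ωB97M-V/def2-TZVP//B3LYP-D3(BJ)/def2-SVP in the gas phase, in free energy (low modes after Grimme, 1 M), above the complex of the two partners. Counted from the complex of the two partners the barrier in electronic energy at B3LYP-D3(BJ)/def2-SVP in the gas phase is 9.1 kcal/mol higher than counted from the separated molecules. Keep basis-set superposition in mind: with a double-zeta basis, partners that sit close use each other's basis functions, so the complex and the saddle point both come out a few kcal/mol too low relative to the separated molecules.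

Where does the step lead? The step has a 9.3 kcal/mol reaction energy at ωB97M-V/def2-TZVP//B3LYP-D3(BJ)/def2-SVP in the gas phase, in electronic energy, between the minima at the two ends of the path. The same path has a 16.4 kcal/mol reaction energy at B3LYP-D3(BJ)/def2-SVP in the gas phase, in electronic energy, between the minima at the two ends of the path.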